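The diazo compound `CC(=O)[C:3](C)=[N+:1]=[N-:5]` carries a methyl group and an acetyl group on C3, and C3 is joined through N1 to the terminal nitrogen N5. The alkyne `Cl[C:8]#[CH:9]` has a chlorine atom on C8 and a hydrogen atom on C9. In the product `CC(=O)[C@:3]1(C)[N:1]=[N:5][CH:9]=[C:8]1Cl` the bonds C3-C8 and N5-C9 are new, so a ring has closed.

How high should the climb be? The forecaster reasoned that the acetyl group draws electron density out of the diazo unit and stabilises the reactant, so that the barrier should be raised. It thought that the methyl group would add a further cost at the bond-forming carbon. The forecaster judged chlorine to be no strong activator, and it expected the alkyne to behave as an ordinary partner.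

What of the energy released? The forecaster argued that two new sigma bonds should pay well for the pi bonding given up. It expected the quaternary carbon and the lost conjugation of the acetyl group to take something back.

A convention comes before any energy: unless something else is named, an energy here is an electronic energy at ωB97M-V/def2-TZVP on geometries from B3LYP-D3(BJ)/def2-SVP in the gas phase, and a barrier is counted from the separated molecules. For this saddle point, a ring of five reacting atoms with the acetyl carbonyl group s-trans to the C3-N1 bond, the calculation finds a 16.6 kcal/mol barrier in electronic energy above the separated molecules at ωB97M-V/def2-TZVP//B3LYP-D3(BJ)/def2-SVP in the gas phase. The blind forecast of 19.0 kcal/mol for the barrier in electronic energy above the separated molecules at ωB97M-V/def2-TZVP//B3LYP-D3(BJ)/def2-SVP in the gas phase was 2.4 kcal/mol too high. On the other side of the step, the blind forecast of -36.0 kcal/mol for the reaction energy in electronic energy between the separate, relaxed molecules of the two sides at ωB97M-V/def2-TZVP//B3LYP-D3(BJ)/def2-SVP in the gas phase was 18.5 kcal/mol too high.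

Which other numbers describe the same saddle point? Zero-point energy is the vibrational energy that a molecule keeps even in its lowest state. With it included there is a 17.3 kcal/mol barrier in electronic energy with zero-point energy above the separated molecules at ωB97M-V/def2-TZVP//B3LYP-D3(BJ)/def2-SVP in the gas phase. The enthalpy version is a 16.5 kcal/mol barrier in enthalpy above the separated molecules at ωB97M-V/def2-TZVP//B3LYP-D3(BJ)/def2-SVP in the gas phase. Next comes a 28.9 kcal/mol barrier in free energy (harmonic, 1 atm) above the separated molecules at ωB97M-V/def2-TZVP//B3LYP-D3(BJ)/def2-SVP in the gas phase. Treating the low modes differently leaves a 29.0 kcal/mol barrier in free energy (low modes after Grimme, 1 atm) above the separated molecules at ωB97M-V/def2-TZVP//B3LYP-D3(BJ)/def2-SVP in the gas phase. With the other standard state the result is a 27.1 kcal/mol barrier in free energy (low modes after Grimme, 1 M) above the separated molecules at ωB97M-V/def2-TZVP//B3LYP-D3(BJ)/def2-SVP in the gas phase.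

What do other levels make of it? On the geometries optimised at B3LYP-D3(BJ)/def2-SVP, the saddle point's and those of the minima on both sides, the barrier in electronic energy above the separated molecules in the gas phase comes to 12.8 kcal/mol at B3LYP-D3(BJ)/def2-SVP, 15.4 kcal/mol at M06-2X/6-311+G(d,p), 14.6 kcal/mol at M06-2X/6-31G(d), 15.3 kcal/mol at PBE0-D3(BJ)/def2-TZVP and 16.6 kcal/mol at ωB97M-V/def2-TZVP.

Finally the surroundings. Going from the gas phase to the SMD (solvation model based on density) continuum model of toluene at B3LYP-D3(BJ)/def2-SVP, in electronic energy, moves the barrier, counted from the separated molecules, by 0.2 kcal/mol, which counts as about the same. Going from the gas phase to the SMD (solvation model based on density) continuum model of acetonitrile at B3LYP-D3(BJ)/def2-SVP, in electronic energy, moves the barrier, counted from the separated molecules, by 0.5 kcal/mol, which counts as about the same. With the other continuum model, going from the gas phase to a conductor-like polarizable continuum model of acetonitrile at B3LYP-D3(BJ)/def2-SVP, in electronic energy, raises the barrier, counted from the separated molecules, by 1.8 kcal/mol.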